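Start with the drawing, as you would with any bench problem: `CC[N:6](/[CH:9]=[N:2]/c1ccco1)[C:5](C)=O>>CC/[N:6]=[CH:9]/[N:2](c1ccco1)[C:5](C)=O`. On the left, N6 carries an ethyl group and an acetyl group, whose carbonyl carbon is C5. C9 bears one hydrogen and links N6 to N2, and N2 carries a furan ring. On the right, the acetyl group sits on N2 beside the furan ring, and N6 is left with the ethyl group and C9. C5-N2 forms and C5-N6 breaks. N6-C9 rises to a double bond and C9-N2 drops to a single bond. As drawn, from left to right, this step is a 1,3-shift of an acyl group between the two nitrogens of an amidine.

The forecaster pictured C5 partly bound to both nitrogens in a closed cyclic arrangement. It reasoned that such a ring would carry a real energy penalty. The forecaster argued that the carbonyl carbon would soften this penalty. It pictured N2 adding to C5 and N6 leaving through something like a tetrahedral intermediate. The carbonyl oxygen should take up the charge on the way. The forecaster also assumed that the amidine frame would keep the two nitrogens close to each other. It judged that this shift should be easier than the same shift of an alkyl group.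

For the two ends, the forecaster reasoned that the acetyl group would get full amide stabilisation on N6. It expected a weaker stabilisation on N2 because that lone pair would also be shared with the furan ring. It thought that moving the double bond next to the ethyl-bearing nitrogen would pay back part of this loss. The forecaster concluded that the product would end up less stable than the reactant.

So how high is the climb? For the figures that come next, unless the sentence names something else, read every energy as electronic energy at ωB97M-V/def2-TZVP on geometries from B3LYP-D3(BJ)/def2-SVP in the gas phase and every barrier as measured from the reactant at its lowest located minimum. The calculation finds a barrier of 40.1 kcal/mol at ωB97M-V/def2-TZVP//B3LYP-D3(BJ)/def2-SVP in the gas phase, in electronic energy, above the reactant at its lowest located minimum. The blind forecast of 31.0 kcal/mol for the barrier in electronic energy above the reactant at its lowest located minimum at ωB97M-V/def2-TZVP//B3LYP-D3(BJ)/def2-SVP in the gas phase was 9.1 kcal/mol too low.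

A chemist reading this will want to see the same climb from other methods. With the saddle point and the minima on both sides kept as optimised at B3LYP-D3(BJ)/def2-SVP, the barrier in electronic energy above the reactant at its lowest located minimum in the gas phase comes to 40.3 kcal/mol at B3LYP-D3(BJ)/def2-SVP, 39.0 kcal/mol at B3LYP-D3(BJ)/def2-TZVP, 42.6 kcal/mol at M06-2X/def2-TZVP, 41.1 kcal/mol at ωB97X-D/def2-SVP and 40.1 kcal/mol at ωB97M-V/def2-TZVP. Each one can be set against the method that made the geometries. From B3LYP-D3(BJ)/def2-SVP to B3LYP-D3(BJ)/def2-TZVP//B3LYP-D3(BJ)/def2-SVP the barrier, counted from the reactant at its lowest located minimum, falls by 1.3 kcal/mol; both barriers are in electronic energy in the gas phase. With another method in place, from B3LYP-D3(BJ)/def2-SVP to M06-2X/def2-TZVP//B3LYP-D3(BJ)/def2-SVP the barrier, counted from the reactant at its lowest located minimum, rises by 2.3 kcal/mol; both barriers are in electronic energy in the gas phase. For the remaining comparison, from B3LYP-D3(BJ)/def2-SVP to ωB97X-D/def2-SVP//B3LYP-D3(BJ)/def2-SVP the barrier, counted from the reactant at its lowest located minimum, moves by 0.8 kcal/mol: the two values count as about the same; both barriers are in electronic energy in the gas phase.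

That leaves the question of where the step leads. The path ends with an 11.3 kcal/mol reaction energy at ωB97M-V/def2-TZVP//B3LYP-D3(BJ)/def2-SVP in the gas phase, in electronic energy, between the minima at the two ends of the path. The geometry's own method gives a 14.8 kcal/mol reaction energy at B3LYP-D3(BJ)/def2-SVP in the gas phase, in electronic energy, between the minima at the two ends of the path. The step also carries a 3.5 kcal/mol reaction energy at ωB97M-V/def2-TZVP//B3LYP-D3(BJ)/def2-SVP in the gas phase, in electronic energy, between the reactant and the product, each at its lowest located minimum. The blind forecast of 3.0 kcal/mol for the reaction energy in electronic energy between the reactant and the product, each at its lowest located minimum at ωB97M-V/def2-TZVP//B3LYP-D3(BJ)/def2-SVP in the gas phase was 0.5 kcal/mol too low, which counts as a hit.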